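Which bonds have to change in `CN(C)C(=O)[C@@H:6]1[CH2:7][CH2:4][C:2]1=O>>CN(C)C(=O)[CH:6]=[CH2:7].O=[C:2]=[CH2:4]`, atom by atom, and what barrier does this step carry?

As drawn, from left to right, this step is a [2+2] cycloreversion of a cyclobutanone to a ketene and an alkene.

Two bonds have to break: C4-C7 and C6-C2. They lie opposite each other in the four-membered ring of the reactant, whose atoms run C2, C4, C7, C6 and back to C2. C2 is the carbonyl carbon of this cyclobutanone. C4 is the methylene carbon beside it, and C7 is a second methylene carbon. C6 carries one hydrogen and the dimethylamide group, attached through that group's carbonyl carbon, and it is the one stereocentre drawn. C2 and C4 make up the ketene: C4-C2 rises to a double bond, and C2 then has double bonds to both C4 and oxygen. C6 and C7 make up the alkene: C7-C6 rises to a double bond. In that product, C7 is the methylene end, and C6 bears the hydrogen and the dimethylamide group and is a stereocentre no longer.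

Each barrier stands above the reactant at its lowest located minimum; barriers are told in electronic energy, at B3LYP-D3(BJ)/def2-SVP; every structure stays as optimised in the gas phase; a solvent model changes the energy alone.

This step has a barrier of 49.1 kcal/mol in a conductor-like polarizable continuum model of acetonitrile and one of 50.5 kcal/mol in the SMD (solvation model based on density) continuum model of acetonitrile: a change of +1.4 kcal/mol.

Looking at all 53 counted steps of this class, a median shift of +1.1 kcal/mol is found, and a span of +0.8 kcal/mol to +1.4 kcal/mol for eight of ten; this step, itself counted, lies at the upper edge of that span.

For a further step that belongs to this class, add 1.1 kcal/mol to the value in the conductor-like model of acetonitrile, and the result estimates that step's barrier in the SMD model of acetonitrile; the margin that goes with the estimate is 0.3 kcal/mol, the span's greatest distance from the median; no error of a continuum model is in that margin, only the spread of the shift.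

On the present step 49.1 kcal/mol plus 1.1 kcal/mol comes out at 50.2 kcal/mol, beside 50.5 kcal/mol computed in the SMD model of acetonitrile, a distance of 0.3 kcal/mol, inside the margin; the barrier in the conductor-like model of acetonitrile, left as it is, lies 1.4 kcal/mol from the value computed in the SMD model of acetonitrile.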